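`COC(OC)[C@H](C)[c:6]1[n:4][s:2][c:9](=O)[o:8]1>>COC(OC)[C@H](C)[C:6]#[N+:4][S-:2].O=[C:9]=[O:8]`

`C[C@H](C1CC1)[c:6]1[n:4][s:2][c:9](=O)[o:8]1>>C[C@H](C1CC1)[C:6]#[N+:4][S-:2].O=[C:9]=[O:8]`

As drawn, from left to right, either reaction is a loss of carbon dioxide from a 1,3,4-oxathiazol-2-one to a nitrile sulfide.

What stays the same in the dimethoxymethyl member and the cyclopropyl member is the five-membered ring, which runs C6, N4, S2, C9, O8 and back to C6. C6 is double-bonded to N4, N4 is singly bonded to S2, and C9 is a carbonyl carbon, with its own oxygen outside the ring, between S2 and O8. In both reactions two ring bonds break, C6-O8 and S2-C9, and no bond forms between separate atoms. C9-O8 rises to a double bond, which gives carbon dioxide from C9, O8 and the carbonyl oxygen. The other product keeps C6, N4 and S2 as an open chain: C6 and N4 are joined by a triple bond, N4 carries a formal positive charge and S2 a formal negative one. The side chain on C6 starts with a carbon bearing a hydrogen and a methyl group; this stereocentre is present in both reactions and keeps its bonds. The one changed group hangs on that carbon: a dimethoxymethyl group in the dimethoxymethyl member, a cyclopropyl ring in the cyclopropyl member. It sits one carbon away from the reacting atom C6, and it comes through to the product intact.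

The zero of both barriers is the reactant at its lowest located minimum; gaps of 1.0 kcal/mol or less are left uncalled; the numbers compared are electronic energies at B3LYP-D3(BJ)/def2-SVP; each structure is the one optimised in the gas phase, with the solvent model added by a single-point calculation.

In the gas phase the barrier is 31.0 kcal/mol for the dimethoxymethyl member and 32.5 kcal/mol for the cyclopropyl member; between the two lies a gap of 1.5 kcal/mol, the dimethoxymethyl member being the lower.

The barriers in a conductor-like polarizable continuum model of toluene are 30.5 kcal/mol for the dimethoxymethyl member and 31.5 kcal/mol for the cyclopropyl member; with 1.0 kcal/mol between the two, the barriers are too close to call.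

The dimethoxymethyl member's barrier moves by -0.5 kcal/mol from the gas phase to the conductor-like model of toluene, the cyclopropyl member's by -1.0 kcal/mol: the gap (the cyclopropyl member's barrier less the dimethoxymethyl member's) goes from +1.5 kcal/mol to +1.0 kcal/mol and so moves by 0.5 kcal/mol.

With 189 pairs of 157 reactions of this class counted, a single barrier moves by a median of 0.5 kcal/mol, the gap of a pair by a median of 0.3 kcal/mol, signs left aside; eight of ten gaps stay within 0.6 kcal/mol; counted over the 73 pairs whose gap is called in the gas phase: the same order in the conductor-like model of toluene in 63, the other order in none, too close to call in 10; this pair is among those counted.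

For a further pair of this class, carry the gap over from the gas phase to the conductor-like model of toluene unchanged and allow 0.6 kcal/mol, which covers eight cases of ten; a barrier by itself moves by 0.5 kcal/mol in the median, more than a gap (0.3 kcal/mol) but less than twice as far; how true the continuum model is lies outside these numbers.

This pair's gap moves by 0.5 kcal/mol, within the allowance of 0.6 kcal/mol; the pair's order, called in the gas phase, comes too close to call in the conductor-like model of toluene.

How often such an estimate holds was counted on some computed cases of the class; for further cases it may hold less often.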